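How high is the barrier of this step at the level of its geometry, and what does each further level give for that saddle point? The bonds change in a ring of five reacting atoms at the saddle point of the step `[N-:7]=[N+:8]=[O:6].CC(C)O[CH:4]=[CH2:9]>>CC(C)O[C@@H:4]1[N:7]=[N:8][O:6][CH2:9]1`, and that ring runs O6, N8, N7, C4, C9. As drawn, from left to right, this step is a 1,3-dipolar cycloaddition of nitrous oxide to an alkene.

In `[N-:7]=[N+:8]=[O:6]` the atoms N7, N8 and O6 stand in a chain, with the positive formal charge on N8, in the middle, and the negative one on N7. In `[CH2:9]=[CH:4]OC(C)C` the double bond joins C4, which carries the isopropoxy group, to C9, the methylene end. Two bonds form: O6-C9 closes at one end of the chain and N7-C4 at the other. O6-N8 drops to a single bond, and C9-C4 drops to a single bond. The product `CC(C)O[C@H:4]1[CH2:9][O:6][N:8]=[N:7]1` is drawn as a five-membered ring with the isopropoxy group on C4.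

The saddle point and the minima on both sides were optimised at B3LYP-D3(BJ)/def2-SVP, and every further level is a single point on those geometries. How high does the saddle point stand above the separated molecules, and where does the product lie? What does another basis set give, and what does another functional give?

The level is B3LYP-D3(BJ)/def2-SVP in the gas phase, the energies are given in electronic energy and a barrier is counted from the separated molecules, unless something else is named. The calculation finds a barrier that comes to 26.6 kcal/mol above the separated molecules, in electronic energy at B3LYP-D3(BJ)/def2-SVP in the gas phase. For the two sides it has a -5.2 kcal/mol reaction energy between the separate, relaxed molecules of the two sides, in electronic energy at B3LYP-D3(BJ)/def2-SVP in the gas phase.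

The next level to take is B3LYP-D3(BJ)/6-31G(d), a single point with another basis set. Here the saddle point has a barrier that comes to 23.8 kcal/mol above the separated molecules, in electronic energy at B3LYP-D3(BJ)/6-31G(d)//B3LYP-D3(BJ)/def2-SVP in the gas phase. Going from B3LYP-D3(BJ)/def2-SVP to B3LYP-D3(BJ)/6-31G(d)//B3LYP-D3(BJ)/def2-SVP, in electronic energy in the gas phase, lowers the barrier, counted from the separated molecules, by 2.8 kcal/mol. For the two sides this single point yields a -10.2 kcal/mol reaction energy between the separate, relaxed molecules of the two sides, in electronic energy at B3LYP-D3(BJ)/6-31G(d)//B3LYP-D3(BJ)/def2-SVP in the gas phase.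

Then comes PBE0-D3(BJ)/def2-SVP, a single point with another functional. This single point puts a barrier that comes to 27.3 kcal/mol above the separated molecules, in electronic energy at PBE0-D3(BJ)/def2-SVP//B3LYP-D3(BJ)/def2-SVP in the gas phase on the step. Going from B3LYP-D3(BJ)/def2-SVP to PBE0-D3(BJ)/def2-SVP//B3LYP-D3(BJ)/def2-SVP, in electronic energy in the gas phase, moves the barrier, counted from the separated molecules, by 0.7 kcal/mol: the two values count as about the same. Between the two sides it places a -9.7 kcal/mol reaction energy between the separate, relaxed molecules of the two sides, in electronic energy at PBE0-D3(BJ)/def2-SVP//B3LYP-D3(BJ)/def2-SVP in the gas phase.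

The remaining level, M06-2X/def2-TZVP, has both another functional and another basis set. The saddle point here carries a barrier that comes to 34.7 kcal/mol above the separated molecules, in electronic energy at M06-2X/def2-TZVP//B3LYP-D3(BJ)/def2-SVP in the gas phase. Going from B3LYP-D3(BJ)/def2-SVP to M06-2X/def2-TZVP//B3LYP-D3(BJ)/def2-SVP, in electronic energy in the gas phase, raises the barrier, counted from the separated molecules, by 8.1 kcal/mol. The two sides stand apart by a -7.4 kcal/mol reaction energy between the separate, relaxed molecules of the two sides, in electronic energy at M06-2X/def2-TZVP//B3LYP-D3(BJ)/def2-SVP in the gas phase.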